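What has to happen to the bonds in `C[C:4](=O)[CH2:7][NH:1][NH:5]C(N)=O>>[NH:1]=[CH2:7].C[C:4](=O)[NH:5]C(N)=O`, and what becomes of the barrier of this step from one kind of calculation to another?

N5-C4 has to form, C7-C4 and N5-N1 have to break, and C7-N1 rises to a double bond. Its class: steps of two public data sets, computed anew, in which bonds between the same elements form, break and change their order in the same pattern.

Start with the one molecule on the left, `C[C:4](=O)[CH2:7][NH:1][NH:5]C(N)=O`, an open chain with no ring in it. Read it from the ketone end. A methyl group and a carbonyl oxygen sit on C4, and the third neighbour of C4 is the methylene carbon C7. C7 carries two hydrogens and is bonded to N1. N1 carries one hydrogen and is bonded to N5, so the chain holds a nitrogen-nitrogen single bond. N5 also carries one hydrogen, and its remaining neighbour is a carbonyl carbon that bears an amino group. This end of the molecule is a urea unit.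

C4 and N5 stand at the two ends of the stretch C4, C7, N1, N5, and in the reactant they share no bond. At the saddle point the reacting atoms C4, C7, N1 and N5 form a ring of four atoms.

One molecule gives two. C7 and N1 leave as methanimine, `[CH2:7]=[NH:1]`, with a new double bond between them; C7 has its two hydrogens and N1 its one. The other product is acetylurea, `C[C:4](=O)[NH:5]C(N)=O`, with the new bond N5-C4: C4 now bears N5 in place of C7, and N5 now stands between two carbonyl carbons. In the drawn structures no hydrogen changes the atom it sits on.

Electronic energies in the gas phase, barriers from the minimum at the reactant end of the path; both levels on geometries from B3LYP-D3(BJ)/def2-SVP.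

From B3LYP/def2-SVP to B3LYP-D3(BJ)/def2-SVP this step's barrier goes from 68.6 kcal/mol to 67.2 kcal/mol: by -1.4 kcal/mol. The class's own record, 48 steps computed alike: a median move of -0.7 kcal/mol, eight of ten from -1.4 kcal/mol to 0.0 kcal/mol: this step lies at the lower edge of that span. The barrier at B3LYP/def2-SVP with the class's median added came within 0.7 kcal/mol of the barrier at B3LYP-D3(BJ)/def2-SVP in eight of ten or more of these steps: allow for as much on a next step of the class. This step's own sum, 67.9 kcal/mol, misses its barrier at B3LYP-D3(BJ)/def2-SVP by 0.7 kcal/mol: within the allowance; with nothing added the two barriers lie 1.4 kcal/mol apart; this step is one of the 48 steps counted.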